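In `CCC(C)(C)C(C)=O`, written with labels as `C[C:8](=[O:4])[C:5](C)(C)[CH2:1][CH3:6]`, the carbonyl carbon C8 carries a methyl group and the oxygen O4. Its neighbour C5 is a quaternary carbon with two methyl groups and an ethyl chain, C1 and then C6. H6 is one of the hydrogens on the terminal carbon C6. Counted along the chain, O4, C8, C5, C1, C6 and H6 lie in a row, so the hydrogen at one end can reach the oxygen at the other. The products are ethene, `[CH2:6]=[CH2:1]`, and the enol `C[C:5](C)=[C:8](C)[OH:4]`. Reading the two sides against each other gives the list of changes. O4-H6 forms. H6-C6 breaks and C5-C1 breaks. C1-C6 rises to a double bond in the ethene, C8-C5 rises to a double bond in the enol, and C8-O4 drops to a single bond. At the saddle point the reacting atoms form a ring of six atoms. The saddle point and the minima on both sides were optimised at B3LYP-D3(BJ)/def2-SVP in the gas phase; each further level is a single point on these geometries.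

Two sigma bonds are given up and the carbonyl group is traded for an enol. How high is the barrier of such a step? How far does the number depend on the level that is named with it? What does the dispersion term do to it? For what comes next, energies are given in electronic energy at B3LYP-D3(BJ)/def2-SVP in the gas phase, unless something else is named, and a barrier is counted from the minimum at the reactant end of the path.

The dispersion term is taken before the other levels: at B3LYP-D3(BJ)/def2-SVP, in electronic energy, the D3(BJ) dispersion term moves the barrier, counted from the minimum at the reactant end of the path, by 0.9 kcal/mol, which counts as about the same. Then comes the next level in the series, where in electronic energy in the gas phase, the change from B3LYP-D3(BJ)/def2-SVP to M06-2X/def2-TZVP//B3LYP-D3(BJ)/def2-SVP raises the barrier, counted from the minimum at the reactant end of the path, by 4.0 kcal/mol. For the remaining level, in electronic energy in the gas phase, the change from B3LYP-D3(BJ)/def2-SVP to ωB97M-V/def2-TZVP//B3LYP-D3(BJ)/def2-SVP raises the barrier, counted from the minimum at the reactant end of the path, by 6.5 kcal/mol.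

The barriers themselves come in the same order of levels. The geometry's own level yields a barrier of 55.0 kcal/mol in electronic energy above the minimum at the reactant end of the path at B3LYP-D3(BJ)/def2-SVP in the gas phase. With the dispersion term left out, the calculation finds a barrier of 55.9 kcal/mol in electronic energy above the minimum at the reactant end of the path at B3LYP/def2-SVP//B3LYP-D3(BJ)/def2-SVP in the gas phase. The third entry is a barrier of 59.0 kcal/mol in electronic energy above the minimum at the reactant end of the path at M06-2X/def2-TZVP//B3LYP-D3(BJ)/def2-SVP in the gas phase. The series closes with a barrier of 61.4 kcal/mol in electronic energy above the minimum at the reactant end of the path at ωB97M-V/def2-TZVP//B3LYP-D3(BJ)/def2-SVP in the gas phase.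

What does the fragmentation cost between the two minima? The computed answer at the geometry's own level is a reaction energy of 35.7 kcal/mol in electronic energy between the minima at the two ends of the path at B3LYP-D3(BJ)/def2-SVP in the gas phase. The single point with the dispersion term left out has a reaction energy of 32.5 kcal/mol in electronic energy between the minima at the two ends of the path at B3LYP/def2-SVP//B3LYP-D3(BJ)/def2-SVP in the gas phase. Next stands a reaction energy of 34.5 kcal/mol in electronic energy between the minima at the two ends of the path at M06-2X/def2-TZVP//B3LYP-D3(BJ)/def2-SVP in the gas phase. The remaining single point has a reaction energy of 36.5 kcal/mol in electronic energy between the minima at the two ends of the path at ωB97M-V/def2-TZVP//B3LYP-D3(BJ)/def2-SVP in the gas phase.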